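`O=[C:2]([CH:9]=[N+:4]=[N-:3])[CH2:7]CC1CCC1`

Which groups sit at the reacting atoms? The carbonyl carbon C2 stands between the diazo carbon C9 and the methylene carbon C7 in the step `O=[C:2]([CH:9]=[N+:4]=[N-:3])[CH2:7]CC1CCC1>>[N:3]#[N:4].O=[C:2]=[CH:9][CH2:7]CC1CCC1`.

The step drawn here, read from left to right, is a Wolff rearrangement.

What is each molecule? The reactant `[N-:3]=[N+:4]=[CH:9][C:2](=O)[CH2:7]CC1CCC1` is a diazo ketone. Its C9 bears one hydrogen and is bonded to N4, and N4 is bonded to the terminal N3, with a formal plus charge on N4 and a formal minus charge on N3. The chain beyond the ketone runs through two methylene groups to a four-membered carbon ring. The product side holds two molecules: dinitrogen, `N#N`, and the ketene `O=C=CCCC1CCC1`, and neither carries a formal charge.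

Which bonds are new, and which are gone? C7-C9 forms, and the chain that stood on C2 now stands on C9. C7-C2 breaks. C9-N4 breaks as well, and N3 and N4 make up the dinitrogen.

What becomes of the bonds that remain between the reacting atoms? C2-C9 rises to a double bond, which gives C2 two double bonds, one to the oxygen and one to C9. N4-N3 rises to a triple bond.

The level is B3LYP-D3(BJ)/def2-SVP in the gas phase, for geometries and harmonic frequencies too; for both reaction energies the reactant side's energy is taken off the product side's: a difference between the separate, relaxed molecules of the two sides; in this class one molecule becomes two.

The correction of this step is -2.7 kcal/mol: its reaction energy is -21.4 kcal/mol in electronic energy and -24.1 kcal/mol with zero-point energy.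

Zero-point energy is what vibrations hold even at absolute zero; one molecule ends as two, so some vibrations have turned into free motion, and the product side holds less zero-point energy.

Class aside, over 8,144 computed steps in which one molecule becomes two, none larger than 24 non-hydrogen atoms, the correction has a median of -3.8 kcal/mol, and four in five lie between -5.0 kcal/mol and -2.4 kcal/mol; so a step of no known class is estimated by its electronic reaction energy less 3.8 kcal/mol, with 1.4 kcal/mol as the margin.

In this class by itself 110 steps are counted: a median correction of -2.9 kcal/mol, with four in five from -3.0 kcal/mol to -2.7 kcal/mol; this step lies at the upper end of that range.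

The class's rule gives a further step's reaction energy with zero-point energy as its electronic reaction energy less 2.9 kcal/mol, give or take 0.2 kcal/mol, that range's farthest reach from its median; what the margin covers is the correction's spread, not the error of a reaction energy.

Worked on this step, the rule by the count of molecules gives -25.2 kcal/mol; computed: -24.1 kcal/mol; 1.1 kcal/mol apart, inside the count's margin of 1.4 kcal/mol.

By the class's rule the estimate is -21.4 kcal/mol less 2.9 kcal/mol, or -24.3 kcal/mol: a gap of 0.2 kcal/mol to the computed -24.1 kcal/mol, inside that rule's margin of 0.2 kcal/mol; on this step the class's rule is the closer of the two. With the geometries unchanged, a better level, ωB97M-V/def2-TZVP, gives this step an electronic reaction energy of -32.3 kcal/mol.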